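`C[Si](C)(C)[C:5]1=[CH:2][CH2:4][S:3](=O)(=O)[CH2:1]1`

C4-S3 and C1-S3 are the two bonds to find in `C[Si](C)(C)[C:5]1=[CH:2][CH2:4][S:3](=O)(=O)[CH2:1]1>>C[Si](C)(C)[C:5]([CH:2]=[CH2:4])=[CH2:1].O=[S:3]=O`. The step drawn here, read from left to right, is a cheletropic loss of sulfur dioxide from a 3-sulfolene to a diene.

Start with the left side, where you have one molecule. What is it? A ring of five atoms, which you can walk round as S3, C1, C5, C2, C4 and back to S3. S3 carries two oxygens, each on a double bond, and its two ring neighbours are C1 and C4. Both of these are methylene carbons with two hydrogens each. The one carbon-carbon double bond of the ring is C2-C5. What stands on it? C2 bears one hydrogen; C5 bears a trimethylsilyl group and no hydrogen. The two sides of the ring therefore differ: C1 is joined to the carbon with the silyl group, C4 to the carbon with the hydrogen.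

What has to happen at sulfur? C4-S3 breaks and C1-S3 breaks, and you will find no bond between atoms that were apart in the ring. And the carbons? C4-C2 rises to a double bond, C5-C1 rises to a double bond, and C2-C5 drops to a single bond.

The right side holds two molecules. One is sulfur dioxide, `O=[S:3]=O`, with S3 and its two oxygens and no carbon on it. The other is the open chain `[CH2:4]=[CH:2][C:5](=[CH2:1])[Si](C)(C)C`, whose methylene ends C1 and C4 each stand on a new double bond, with the silyl group on the inner carbon C5. Every carbon keeps the hydrogens it had.

Electronic energies in the gas phase, barriers from the reactant at its lowest located minimum; both levels on geometries from B3LYP-D3(BJ)/def2-SVP. +6.7 kcal/mol: by so much this step's barrier moves from B3LYP-D3(BJ)/def2-SVP, 19.2 kcal/mol, to B3LYP-D3(BJ)/def2-TZVP, 25.9 kcal/mol. Of its class 477 steps are computed alike: for them that move has a median of +5.2 kcal/mol, and eight of ten lie between +3.7 kcal/mol and +6.3 kcal/mol: this step lies over the upper end of that span. A next step of this class computed alike: its barrier at B3LYP-D3(BJ)/def2-SVP plus the class's median, give or take 1.5 kcal/mol, is what to expect at B3LYP-D3(BJ)/def2-TZVP: it held in eight of ten or more of these steps. On this step itself 19.2 kcal/mol with the median added gives 24.4 kcal/mol, 1.5 kcal/mol from the 25.9 kcal/mol at B3LYP-D3(BJ)/def2-TZVP: within that allowance. B3LYP-D3(BJ)/def2-TZVP puts this step's barrier too low: on the same geometries ωB97M-V/def2-TZVP gives 34.4 kcal/mol.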